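`COC(=O)[C:2]1=[C:6](C2CC2)[CH2:5][N:9]=[N:8][CH2:3]1`

I start with the substituents. The ester group sits on C2 and the cyclopropyl group sits on C6. Those two carbons share the ring's carbon-carbon double bond. Next to them stand two methylene carbons, C3 beside C2 and C5 beside C6. Each methylene carbon carries one nitrogen of the nitrogen-nitrogen double bond, N8 on C3 and N9 on C5. The ring has six atoms. I write the step out as drawn: `COC(=O)[C:2]1=[C:6](C2CC2)[CH2:5][N:9]=[N:8][CH2:3]1>>COC(=O)[C:2]([C:6](C1CC1)=[CH2:5])=[CH2:3].[N:9]#[N:8]`.

As drawn, from left to right, this step is a retro-Diels-Alder loss of dinitrogen from a 3,6-dihydropyridazine to a diene.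

Now I read off the bonds. C5-N9 and C3-N8 break. N8-N9 rises to a triple bond in dinitrogen. C5-C6 rises to a double bond. C2-C3 rises to a double bond as well. C6-C2 drops to a single bond.

The saddle point and the minima on both sides were optimised at B3LYP-D3(BJ)/def2-SVP. Every other level I use is a single point on those geometries. How high is the barrier to losing dinitrogen from this ring? What does each of the other levels give for it? And how far does each of them sit from the geometry's own level?

Barriers are counted from the reactant at its lowest located minimum; unless something else is named they are given in electronic energy, in the gas phase, at B3LYP-D3(BJ)/def2-SVP. My starting number for this ring is a barrier of 13.5 kcal/mol in electronic energy above the reactant at its lowest located minimum at B3LYP-D3(BJ)/def2-SVP in the gas phase. Next comes a barrier of 14.0 kcal/mol in electronic energy above the reactant at its lowest located minimum at B3LYP/6-31G(d)//B3LYP-D3(BJ)/def2-SVP in the gas phase. I move on and write down a barrier of 14.9 kcal/mol in electronic energy above the reactant at its lowest located minimum at M06-2X/6-311+G(d,p)//B3LYP-D3(BJ)/def2-SVP in the gas phase. After that, the ring has a barrier of 16.1 kcal/mol in electronic energy above the reactant at its lowest located minimum at PBE0-D3(BJ)/def2-TZVP//B3LYP-D3(BJ)/def2-SVP in the gas phase. My fifth entry is a barrier of 16.8 kcal/mol in electronic energy above the reactant at its lowest located minimum at ωB97X-D/def2-TZVP//B3LYP-D3(BJ)/def2-SVP in the gas phase.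

Now I compare the two sides of the step, the ring against the diene and dinitrogen. I begin with a -24.1 kcal/mol reaction energy in electronic energy between the separate, relaxed molecules of the two sides at B3LYP-D3(BJ)/def2-SVP in the gas phase. Then I note a -26.1 kcal/mol reaction energy in electronic energy between the separate, relaxed molecules of the two sides at B3LYP/6-31G(d)//B3LYP-D3(BJ)/def2-SVP in the gas phase. The step also has a -30.7 kcal/mol reaction energy in electronic energy between the separate, relaxed molecules of the two sides at M06-2X/6-311+G(d,p)//B3LYP-D3(BJ)/def2-SVP in the gas phase. I add a -20.8 kcal/mol reaction energy in electronic energy between the separate, relaxed molecules of the two sides at PBE0-D3(BJ)/def2-TZVP//B3LYP-D3(BJ)/def2-SVP in the gas phase. I close this list with a -29.5 kcal/mol reaction energy in electronic energy between the separate, relaxed molecules of the two sides at ωB97X-D/def2-TZVP//B3LYP-D3(BJ)/def2-SVP in the gas phase.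

I return to the barrier and take the levels in the same order. First, in electronic energy in the gas phase, the change from B3LYP-D3(BJ)/def2-SVP to B3LYP/6-31G(d)//B3LYP-D3(BJ)/def2-SVP moves the barrier, counted from the reactant at its lowest located minimum, by 0.5 kcal/mol, which counts as about the same. Next, in electronic energy in the gas phase, the change from B3LYP-D3(BJ)/def2-SVP to M06-2X/6-311+G(d,p)//B3LYP-D3(BJ)/def2-SVP raises the barrier, counted from the reactant at its lowest located minimum, by 1.3 kcal/mol. For the third, in electronic energy in the gas phase, the change from B3LYP-D3(BJ)/def2-SVP to PBE0-D3(BJ)/def2-TZVP//B3LYP-D3(BJ)/def2-SVP raises the barrier, counted from the reactant at its lowest located minimum, by 2.6 kcal/mol. And for the fourth, in electronic energy in the gas phase, the change from B3LYP-D3(BJ)/def2-SVP to ωB97X-D/def2-TZVP//B3LYP-D3(BJ)/def2-SVP raises the barrier, counted from the reactant at its lowest located minimum, by 3.3 kcal/mol.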